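Start with what you can read off the drawing. In `CCC(=O)[N-:3][N+:4](C)=[CH2:1]`, N3 carries the negative charge and a carbonyl group with an ethyl chain, N4 carries the positive charge and a methyl group, and C1 is a methylene end, double-bonded to N4. In `N#CC[C:8]#[CH:7]`, C7 is the alkyne carbon with the one hydrogen, and C8 carries a methylene group that bears the cyano group. Now put the two sides next to each other: `CCC(=O)[N-:3][N+:4](C)=[CH2:1].N#CC[C:8]#[CH:7]>>CCC(=O)[N:3]1[N:4](C)[CH2:1][C:8](CC#N)=[CH:7]1`.

What has to change? Two bonds form, C1-C8 and N3-C7, and C1-N4 drops to a single bond. C8-C7 is drawn triple on the left and double on the right. Count the ring in the product and you get five atoms, with the two nitrogens side by side.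

The step drawn here, read from left to right, is a 1,3-dipolar cycloaddition of an azomethine imine to an alkyne.

Where do the structures come from? The saddle point and the minima on both sides were optimised at B3LYP-D3(BJ)/def2-SVP, and every other level you meet here is a single point on those geometries. That leaves two open questions. How high is the barrier for this one saddle point, and what does each of the other levels do to it?

Unless the sentence names something else, read every energy as electronic energy at B3LYP-D3(BJ)/def2-SVP in the gas phase and every barrier as measured from the separated molecules.

Take the levels one functional after another, and one basis set after another. Begin here: from B3LYP-D3(BJ)/def2-SVP to B3LYP/6-31G(d)//B3LYP-D3(BJ)/def2-SVP the barrier, counted from the separated molecules, rises by 8.3 kcal/mol; both barriers are in electronic energy in the gas phase. Next in line, from B3LYP-D3(BJ)/def2-SVP to B3LYP-D3(BJ)/6-31G(d)//B3LYP-D3(BJ)/def2-SVP the barrier, counted from the separated molecules, moves by 0.5 kcal/mol: the two values count as about the same; both barriers are in electronic energy in the gas phase. Now bring in another functional: from B3LYP-D3(BJ)/def2-SVP to M06-2X/6-31G(d)//B3LYP-D3(BJ)/def2-SVP the barrier, counted from the separated molecules, rises by 2.6 kcal/mol; both barriers are in electronic energy in the gas phase. Then change the basis set: from B3LYP-D3(BJ)/def2-SVP to M06-2X/def2-TZVP//B3LYP-D3(BJ)/def2-SVP the barrier, counted from the separated molecules, rises by 5.5 kcal/mol; both barriers are in electronic energy in the gas phase. One more functional remains: from B3LYP-D3(BJ)/def2-SVP to PBE0-D3(BJ)/def2-TZVP//B3LYP-D3(BJ)/def2-SVP the barrier, counted from the separated molecules, rises by 1.8 kcal/mol; both barriers are in electronic energy in the gas phase.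

Those are the shifts, so what are the barriers themselves? Level after level on the same structures (the saddle point and the minima on both sides, from B3LYP-D3(BJ)/def2-SVP), the barrier in electronic energy above the separated molecules in the gas phase reads 6.8 kcal/mol at B3LYP-D3(BJ)/def2-SVP, 15.1 kcal/mol at B3LYP/6-31G(d), 6.3 kcal/mol at B3LYP-D3(BJ)/6-31G(d), 9.4 kcal/mol at M06-2X/6-31G(d), 12.3 kcal/mol at M06-2X/def2-TZVP and 8.6 kcal/mol at PBE0-D3(BJ)/def2-TZVP.

Now turn to the other end of the path. What does the whole step come to, in the same order of levels? The calculation starts you with a reaction energy of -68.0 kcal/mol between the separate, relaxed molecules of the two sides, in electronic energy at B3LYP-D3(BJ)/def2-SVP in the gas phase. Next come a reaction energy of -60.6 kcal/mol between the separate, relaxed molecules of the two sides, in electronic energy at B3LYP/6-31G(d)//B3LYP-D3(BJ)/def2-SVP in the gas phase and a reaction energy of -68.2 kcal/mol between the separate, relaxed molecules of the two sides, in electronic energy at B3LYP-D3(BJ)/6-31G(d)//B3LYP-D3(BJ)/def2-SVP in the gas phase. The two following entries are a reaction energy of -70.5 kcal/mol between the separate, relaxed molecules of the two sides, in electronic energy at M06-2X/6-31G(d)//B3LYP-D3(BJ)/def2-SVP in the gas phase and a reaction energy of -63.7 kcal/mol between the separate, relaxed molecules of the two sides, in electronic energy at M06-2X/def2-TZVP//B3LYP-D3(BJ)/def2-SVP in the gas phase. The series closes with a reaction energy of -70.8 kcal/mol between the separate, relaxed molecules of the two sides, in electronic energy at PBE0-D3(BJ)/def2-TZVP//B3LYP-D3(BJ)/def2-SVP in the gas phase.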